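In `COC(=O)C[N+:9](=[CH2:2])[O-:5].c1csc([C:1]#[CH:8])c1>>COC(=O)C[N:9]1[CH2:2][CH:8]=[C:1](c2cccs2)[O:5]1`, two new bonds have to be made: C2-C8 and O5-C1. C2 is the methylene end of the nitrone, double-bonded to the positively charged N9, and O5 is the negatively charged oxygen on that same nitrogen. C1 carries the thiophene ring, and C8 is the terminal carbon of the alkyne, with its hydrogen. Read off the drawing, C2-N9 drops to a single bond, and the triple bond C8-C1 becomes a double bond. N9, C2, C8, C1 and O5 make up a ring of five atoms in the product, and N9 keeps its side chain with the ester group.

The step drawn here, read from left to right, is a 1,3-dipolar cycloaddition of a nitrone to an alkyne.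

The saddle point and the minima on both sides were optimised at B3LYP-D3(BJ)/def2-SVP, and every other level in this text is a single point on those geometries. How high does the saddle point stand at that level? What does a change of level do to the number, and in which direction? For all that comes, unless the sentence names something else, read every energy as electronic energy at B3LYP-D3(BJ)/def2-SVP in the gas phase and every barrier as measured from the separated molecules.

Which way does each change of level go? Take the two levels that share a basis set to begin with, and M06-2X/6-311+G(d,p) as the opening case. With B3LYP-D3(BJ)/def2-SVP as the reference, M06-2X/6-311+G(d,p)//B3LYP-D3(BJ)/def2-SVP gives a barrier, counted from the separated molecules, that is 4.9 kcal/mol higher, in electronic energy in the gas phase. The second of the pair has the same basis set and another functional. With B3LYP-D3(BJ)/def2-SVP as the reference, ωB97X-D/6-311+G(d,p)//B3LYP-D3(BJ)/def2-SVP gives a barrier, counted from the separated molecules, that is 6.7 kcal/mol higher, in electronic energy in the gas phase. The remaining level keeps the basis set of the optimisation and changes the functional. With B3LYP-D3(BJ)/def2-SVP as the reference, PBE0-D3(BJ)/def2-SVP//B3LYP-D3(BJ)/def2-SVP moves the barrier, counted from the separated molecules, by no more than 0.6 kcal/mol, in electronic energy in the gas phase: the two values count as about the same.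

What are the barriers themselves? At the level of the optimisation, the calculation puts the saddle point at a barrier of 2.1 kcal/mol at B3LYP-D3(BJ)/def2-SVP in the gas phase, in electronic energy, above the separated molecules. The single point at M06-2X/6-311+G(d,p) comes to a barrier of 7.0 kcal/mol at M06-2X/6-311+G(d,p)//B3LYP-D3(BJ)/def2-SVP in the gas phase, in electronic energy, above the separated molecules. Its partner in basis set yields a barrier of 8.8 kcal/mol at ωB97X-D/6-311+G(d,p)//B3LYP-D3(BJ)/def2-SVP in the gas phase, in electronic energy, above the separated molecules. The remaining level assigns the saddle point a barrier of 1.5 kcal/mol at PBE0-D3(BJ)/def2-SVP//B3LYP-D3(BJ)/def2-SVP in the gas phase, in electronic energy, above the separated molecules and a barrier of 10.3 kcal/mol at PBE0-D3(BJ)/def2-SVP//B3LYP-D3(BJ)/def2-SVP in the gas phase, in electronic energy, above the complex of the two partners. Keep basis-set superposition in mind: with a double-zeta basis, partners that sit close use each other's basis functions, so the complex and the saddle point both come out a few kcal/mol too low relative to the separated molecules.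

Now the other end of the path, the product with its new ring against the two starting molecules. The optimisation level has a -55.6 kcal/mol reaction energy at B3LYP-D3(BJ)/def2-SVP in the gas phase, in electronic energy, between the separate, relaxed molecules of the two sides, and the next single point has a -55.2 kcal/mol reaction energy at M06-2X/6-311+G(d,p)//B3LYP-D3(BJ)/def2-SVP in the gas phase, in electronic energy, between the separate, relaxed molecules of the two sides. The two remaining levels give a -53.4 kcal/mol reaction energy at ωB97X-D/6-311+G(d,p)//B3LYP-D3(BJ)/def2-SVP in the gas phase, in electronic energy, between the separate, relaxed molecules of the two sides and a -63.1 kcal/mol reaction energy at PBE0-D3(BJ)/def2-SVP//B3LYP-D3(BJ)/def2-SVP in the gas phase, in electronic energy, between the separate, relaxed molecules of the two sides.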